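Question: for the fragmentation `[H]/[N:3]=[CH:1]/[CH:7](O)[CH:5](NN)[OH:2]>>NN[CH:5]=[O:2].O/[CH:7]=[CH:1]\[NH2:3]`, what does the step consist of, and how much does its barrier move when the same saddle point is evaluated at other levels of theory?

Answer. Two bonds have to break and one has to be made. O2-H2 breaks, C5-C7 breaks, and N3-H2 forms. The reactant `[H]/[N:3]=[CH:1]/[CH:7](O)[CH:5](NN)[OH:2]` carries an imine nitrogen N3 at one end, doubly bonded to C1. C1 is joined to C7, which bears a hydroxyl group. C7 is joined to C5, which bears the hydrazine group and the hydroxyl oxygen O2 with its hydrogen H2. Counting along N3, C1, C7, C5, O2 and H2 gives six atoms, and at the saddle point these reacting atoms form a ring of six.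

Around that ring the remaining bonds adjust. C5-O2 rises to a double bond, which gives the formyl hydrazine `NN[CH:5]=[O:2]`. C7-C1 rises to a double bond, and N3-C1 drops to a single bond, which gives the amino enol `[NH2:3]/[CH:1]=[CH:7]\O`. H2 ends up on N3, which is then an amino nitrogen. One molecule has become two.

The saddle point and the minima on both sides of it were optimised at B3LYP-D3(BJ)/def2-SVP in the gas phase. Every other level enters as a single point on those structures. What is open is this: how high is the barrier at the level of the geometries, what does each of the other levels give for it, and how large is each shift?

The convention comes before any energy: unless something else is named, an energy here is an electronic energy at B3LYP-D3(BJ)/def2-SVP in the gas phase, and a barrier is counted from the minimum at the reactant end of the path.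

On the height of the climb, the calculation gives the following result: with the saddle point and the minima on both sides kept as optimised at B3LYP-D3(BJ)/def2-SVP, the barrier in electronic energy above the minimum at the reactant end of the path in the gas phase comes to 24.1 kcal/mol at B3LYP/def2-SVP, 29.8 kcal/mol at M06-2X/def2-TZVP, 30.6 kcal/mol at ωB97M-V/def2-TZVP and 23.7 kcal/mol at B3LYP-D3(BJ)/def2-SVP.

Next the energy of the step from end to end. At the level of the geometries the calculation gives a reaction energy of -13.7 kcal/mol in electronic energy between the minima at the two ends of the path at B3LYP-D3(BJ)/def2-SVP in the gas phase. The same functional taken plain yields a reaction energy of -15.0 kcal/mol in electronic energy between the minima at the two ends of the path at B3LYP/def2-SVP//B3LYP-D3(BJ)/def2-SVP in the gas phase. The next functional yields a reaction energy of -10.4 kcal/mol in electronic energy between the minima at the two ends of the path at M06-2X/def2-TZVP//B3LYP-D3(BJ)/def2-SVP in the gas phase. The remaining one yields a reaction energy of -10.0 kcal/mol in electronic energy between the minima at the two ends of the path at ωB97M-V/def2-TZVP//B3LYP-D3(BJ)/def2-SVP in the gas phase.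

Now the shifts of the barrier against the level of the geometries, in the same order of levels. According to the calculation, going from B3LYP-D3(BJ)/def2-SVP to B3LYP/def2-SVP//B3LYP-D3(BJ)/def2-SVP, in electronic energy in the gas phase, moves the barrier, counted from the minimum at the reactant end of the path, by 0.4 kcal/mol, which counts as about the same. For the second comparison, going from B3LYP-D3(BJ)/def2-SVP to M06-2X/def2-TZVP//B3LYP-D3(BJ)/def2-SVP, in electronic energy in the gas phase, raises the barrier, counted from the minimum at the reactant end of the path, by 6.1 kcal/mol. For the third, going from B3LYP-D3(BJ)/def2-SVP to ωB97M-V/def2-TZVP//B3LYP-D3(BJ)/def2-SVP, in electronic energy in the gas phase, raises the barrier, counted from the minimum at the reactant end of the path, by 6.9 kcal/mol.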